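`O[C@H](COc1cccc2c1CC[C:4]2=[O:3])CN1CCCCC1.[MnH:6]<-1<-2(<-[C-]#[O+])(<-[C-]#[O+])<-[NH:1](CC[P:5]2(C(C)C)C(C)C)CC[P:2]1(C(C)C)C(C)C`

The aryl ring, its ether side chain with the hydroxyl and the piperidine ring, the phosphorus arms at P2 and P5, and the amine N1 all stay in place on both sides of this step. The step runs as follows: `O[C@H](COc1cccc2c1CC[C:4]2=[O:3])CN1CCCCC1.[MnH:6]<-1<-2(<-[C-]#[O+])(<-[C-]#[O+])<-[NH:1](CC[P:5]2(C(C)C)C(C)C)CC[P:2]1(C(C)C)C(C)C>>[Mn+:6]<-1<-2(<-[P:2](CC[NH:1]2CC[P:5]1(C(C)C)C(C)C)(C(C)C)C(C)C)(<-[C-]#[O+])<-[C-]#[O+].O[C@H](COc1cccc2c1CC[C@H:4]2[O-:3])CN1CCCCC1`
The step is the shift of a hydride from a pincer complex of manganese to a carbonyl group, as far as the ion pair. In the drawing C4-H6 forms, and Mn6-H6 breaks. The ligands of Mn6 at the start include two carbon monoxide ligands and an amine pincer with two diisopropylphosphino arms. The hydride H6 also sits on Mn6, and the proton H1 sits on N1. The acceptor is the ketone carbon C4, which lies in a five-membered ring fused to the aryl ring and carries O3. The two molecules form a single complex at the start. The origin of both energies and geometries is OrbMol v2, a neural network potential. All three points were calculated with paired spins, as a singlet.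

The forecaster had the structures, the type of step, the method and a remark on the start, but no number. The forecaster judged H6 a good but not exceptional donor, its metal enriched by the phosphine arms and the amine yet tempered by the carbon monoxide acceptors. It reasoned that conjugation with the ring, which it mistakenly thought was helped by the remote ether oxygen (meta to the carbonyl group, and so not conjugated with it), reduced the electrophilicity of C4 a little, and that transfer cost this conjugation. It regarded H1 as the key feature, expecting it to stay on N1, hold O3 as charge built there and bring the saddle point down considerably, while the far hydroxyl and piperidine side chain remained mostly spectators. It judged that the gas phase penalised charge separation, but reasoned that the close pair, with the alkoxide held by H1 beside the cationic metal, kept the step only moderately uphill. It placed the barrier above that end, reasoning that the saddle point had to stretch the metal-hydride bond and bend the ketone before the attraction within the pair was fully felt. It also expected an uphill step of this kind to have a somewhat late saddle point.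

OrbMol v2 was fitted to ωB97M-V/def2-TZVPD, and a small network trained at this level on like steps corrected the electronic energies. The electronic energies hold no zero-point energy, and a hydrogen moves in this step. The zero is the starting minimum, with gas-phase electronic energy. The energy profile passes through a saddle point 12.5 kcal/mol above the start. The barrier is counted from a single conformer and arrangement of the partners, and a lower one is not ruled out. The forecast of 14.0 kcal/mol for the barrier turned out 1.5 kcal/mol too high. The step ends 9.9 kcal/mol above its start, leaving a return barrier of 2.6 kcal/mol. One barrier of the step, forward or back, lies near the error of the method. For end minus start the forecast came to 7.0 kcal/mol, 2.9 kcal/mol too low.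

The geometry begins with the moving hydrogen and its partners. C4-H6 comes to 1.60 Å at the top of the barrier, and Mn6-H6 is 1.74 Å at the top of the barrier. The guess for C4-H6 at the saddle, 1.52 Å, proved 0.08 Å too short. On Mn6-H6 in the transition state the forecaster gave 1.80 Å, which is 0.06 Å too long. The angle Mn6-H6-C4 measures 143° at the top of the barrier. The amine proton and the carbonyl come next. O3···H1 is 1.95 Å at the top of the barrier, and at the top of the barrier N1-H1 comes to 1.03 Å. O3-C4 is 1.25 Å at the top of the barrier. The atoms that hold the metal complete the description. At the top of the barrier Mn6-N1 comes to 2.13 Å, while at the top of the barrier Mn6-P2 stands at 2.30 Å. Mn6-P5 is 2.33 Å at the top of the barrier. In the final form, C4 carries the former H6 and O3 is an alkoxide oxygen. At the end H1 is still on N1 and holds O3, and the two ions lie together as a pair. At the end H6 still bridges to Mn6, though no bond is drawn. Bond lengths at the start and the end are left out, as too few were checked.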